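A forecast for this step could draw on the drawn structures, the bonds that change, the level and the medium, and on no computed number. The reaction as drawn is `CC(C)(O[C@:9]([NH2+:1]C[C@]1(c2[nH]nnn2)[C@@H](C1)C(CC)CC)(Oc1ccccc1)[O-:3])C.c1[c:8](=[O:11])[nH:2]ccc1>>CC(C)(C)O[C@@:9]([OH:3])(Oc1ccccc1)[NH:1]C[C@@]1([C@@H](C1)C(CC)CC)c1nnn[nH]1.[OH:11][c:8]1[n:2]cccc1`. On the left, N1 carries a formal positive charge and bears H1, and O3 carries a formal negative charge. N1 and O3 are both bonded to C9, which also bears a phenoxy group and a tert-butoxy group. The pyridone bears H2 on N2 and O11 on C8, and N2 and C8 are neighbours in its six-membered ring. On the right, the former H2 sits on O3 and the former H1 sits on O11, and both formal charges are gone. O3-H2 and H1-O11 form, while N1-H1 and N2-H2 break. The drawing shows a proton relay by way of 2-pyridone that turns a zwitterionic tetrahedral adduct into the neutral one.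

The forecaster reasoned that the separated charges should be poorly stabilised in the gas phase. It argued that losing them should make the step strongly downhill despite the supposed cost of what it mistook for the less favourable tautomer, the hydroxypyridine, which in the gas phase is slightly more stable than the pyridone. The forecaster thought that O3 should be a very strong base in the gas phase. H2 should therefore be drawn strongly toward O3. With H2 drawn away, O11 should grow more basic and should pull on H1. The forecaster judged that the proton on N1 should be acidic and that its short contact to O11 should need little reorganisation. It reasoned that the barrier should mainly reflect the shortening of such weak contacts and the movement of H2. The forecaster reasoned that an exothermic step should have a transition state early with respect to H1. The N1-H1 bond would then be stretched only modestly. The forming H1-O11 contact should remain long, though well inside the normal distance of such a weak contact.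

Energies and coordinates were computed with OrbMol v2, which is a neural network potential. The scale is gas-phase electronic energy, from the minimum on the reactant side; at the start of the path the molecules lie together as a single complex. The step comes with a reaction energy that comes to -1.7 kcal/mol from start to end of the path, the products lying together as one complex. At this level, and from complex to complex, the step is less downhill than the forecaster expected. The computation shows a barrier of 5.5 kcal/mol. The blind forecast of 3.5 kcal/mol for the barrier proved 2.0 kcal/mol too low. Just one starting conformer and arrangement of the partners was followed.

In the reactants the optimised structure has an N1-H1 distance of 1.05 Å at the reactant end and N2-H2 at 1.05 Å in the path's first minimum. GFN2-xTB provided the bond orders, of Wiberg's kind. The proton H2 shows N2-H2 measuring 1.37 Å at the saddle and O3-H2 at 1.14 Å at the saddle. Its two bonds carry an N2-H2 bond order of 0.34 and an O3-H2 bond order of 0.53. The heavy-atom framework shows a C9-O3 bond order of 1.12 and an O11-C8 bond order of 1.37. In the products the computed geometry has O3-H2 at 1.00 Å in the path's last minimum.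

The proton H1 comes next, with an H1-O11 bond order of 0.23 at the saddle and H1-O11 at 1.43 Å at the saddle. The guess of 1.45 Å for H1-O11 ended up 0.02 Å too long. The products show an H1-O11 separation of 1.00 Å at the path's product end. The bond to N1 carries an N1-H1 bond order of 0.65 at the saddle point and N1-H1 at 1.13 Å at the saddle. The forecast of 1.13 Å for N1-H1 came out right to the printed digit. The potential imitates ωB97M-V with def2-TZVPD. To match DFT on steps of this kind, the energy of the saddle point was lowered by three tenths of a kcal/mol. Zero-point energy is left out of the electronic energies, while a hydrogen moves in this step.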